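`C[Se@:5](=[O:4])[C@:3](C)(c1ccc([N+](=O)[O-])cc1)[CH3:6]`

Five atoms make up the ring in which the bonds change at the saddle point, namely H6, O4, Se5, C3 and C6, and they take part in this reaction: `C[Se@:5](=[O:4])[C@:3](C)(c1ccc([N+](=O)[O-])cc1)[CH3:6]>>C[Se:5][OH:4].C[C:3](c1ccc([N+](=O)[O-])cc1)=[CH2:6]`. The step drawn here, read from left to right, is a selenoxide syn elimination. On the left, Se5 carries a methyl group, the oxygen O4 and the carbon C3. C3 bears a methyl group, a para-nitrophenyl ring and C6, a second methyl carbon, and one of the hydrogens on C6 is H6. Reading across the arrow, H6-O4 forms, H6-C6 breaks and C3-Se5 breaks. Se5-O4 drops to a single bond, and C6-C3 rises to a double bond. Two molecules stand on the right: `C[Se:5][OH:4]`, where O4 now carries the former H6, and the alkene `C=C(C)c1ccc([N+](=O)[O-])cc1`.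

The saddle point and the minima on both sides were optimised at B3LYP-D3(BJ)/def2-SVP, in the gas phase; every other level named here is a single point on those geometries. How high is the barrier at the geometry's own level, and what is the reaction energy there? What does each single point give for the same structures, and how far does its barrier lie from the first value? What follows is electronic energy at B3LYP-D3(BJ)/def2-SVP in the gas phase wherever nothing else is named, with each barrier counted from the reactant at its lowest located minimum.

The step has a barrier of 14.1 kcal/mol at B3LYP-D3(BJ)/def2-SVP in the gas phase, in electronic energy, above the reactant at its lowest located minimum. It comes with a 2.4 kcal/mol reaction energy at B3LYP-D3(BJ)/def2-SVP in the gas phase, in electronic energy, between the separate, relaxed molecules of the two sides.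

The opening single point leaves out the dispersion term and keeps the basis set. For the step it gives a barrier of 13.2 kcal/mol at B3LYP/def2-SVP//B3LYP-D3(BJ)/def2-SVP in the gas phase, in electronic energy, above the reactant at its lowest located minimum. The two sides then stand at a -7.8 kcal/mol reaction energy at B3LYP/def2-SVP//B3LYP-D3(BJ)/def2-SVP in the gas phase, in electronic energy, between the separate, relaxed molecules of the two sides. At B3LYP-D3(BJ)/def2-SVP, in electronic energy, the D3(BJ) dispersion term moves the barrier, counted from the reactant at its lowest located minimum, by 0.9 kcal/mol, which counts as about the same.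

Two other single points change the basis set alone. The first of them yields a barrier of 17.0 kcal/mol at B3LYP-D3(BJ)/6-31G(d)//B3LYP-D3(BJ)/def2-SVP in the gas phase, in electronic energy, above the reactant at its lowest located minimum. Its counterpart for the two sides is a 5.3 kcal/mol reaction energy at B3LYP-D3(BJ)/6-31G(d)//B3LYP-D3(BJ)/def2-SVP in the gas phase, in electronic energy, between the separate, relaxed molecules of the two sides. Going from B3LYP-D3(BJ)/def2-SVP to B3LYP-D3(BJ)/6-31G(d)//B3LYP-D3(BJ)/def2-SVP, in electronic energy in the gas phase, raises the barrier, counted from the reactant at its lowest located minimum, by 2.9 kcal/mol. The second yields a barrier of 17.4 kcal/mol at B3LYP-D3(BJ)/def2-TZVP//B3LYP-D3(BJ)/def2-SVP in the gas phase, in electronic energy, above the reactant at its lowest located minimum. For the two sides it gives a 2.2 kcal/mol reaction energy at B3LYP-D3(BJ)/def2-TZVP//B3LYP-D3(BJ)/def2-SVP in the gas phase, in electronic energy, between the separate, relaxed molecules of the two sides. Going from B3LYP-D3(BJ)/def2-SVP to B3LYP-D3(BJ)/def2-TZVP//B3LYP-D3(BJ)/def2-SVP, in electronic energy in the gas phase, raises the barrier, counted from the reactant at its lowest located minimum, by 3.3 kcal/mol.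

The closing single point on these structures is ωB97M-V/def2-TZVP. The step there has a barrier of 24.5 kcal/mol at ωB97M-V/def2-TZVP//B3LYP-D3(BJ)/def2-SVP in the gas phase, in electronic energy, above the reactant at its lowest located minimum. The two sides stand at a 1.7 kcal/mol reaction energy at ωB97M-V/def2-TZVP//B3LYP-D3(BJ)/def2-SVP in the gas phase, in electronic energy, between the separate, relaxed molecules of the two sides. Going from B3LYP-D3(BJ)/def2-SVP to ωB97M-V/def2-TZVP//B3LYP-D3(BJ)/def2-SVP, in electronic energy in the gas phase, raises the barrier, counted from the reactant at its lowest located minimum, by 10.4 kcal/mol.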